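On seeing `[CH:8]#[N+:6][CH2-:1].COc1ccccc1C[C:2]#[CH:9]>>COc1ccccc1C[C:2]1=[CH:9][CH2:1][N:6]=[CH:8]1`, the forecaster thought the three-atom unit on the left should be a high-energy species and very reactive. As drawn, from left to right, this step is a 1,3-dipolar cycloaddition of a nitrile ylide to an alkyne. Partner A is `[CH:8]#[N+:6][CH2-:1]`, which bears C1, N6 and C8, and partner B is `[CH:9]#[C:2]Cc1ccccc1OC`, which bears C2 and C9.

First, what the drawing alone gives me. The three atoms of partner A run C8, N6, C1, with N6 in the middle. N6 carries the formal plus charge and C1 the formal minus charge. C8 bears one hydrogen and is triply bonded to N6. Partner B ends in a triple bond between C2 and C9, and C9 is the terminal carbon with its hydrogen. C2 carries a methylene group, and that methylene links to a benzene ring with a methoxy group on the neighbouring ring carbon. Two bonds form: C8-C2 and C1-C9. Going round the new ring, the atoms are C1, N6, C8, C2 and C9. The product is a five-membered ring with one nitrogen atom, one carbon-carbon double bond and one carbon-nitrogen double bond.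

Now the forecast. The forecaster reasoned that two pi bonds would be traded for two sigma bonds. It concluded that the step should be strongly downhill. The forecaster judged that such a reactive dipole should face a low barrier above the preformed complex. The forecaster argued that the largest orbital coefficient of partner A would sit on C1, which is probably mistaken, as the highest filled orbital of a simple nitrile ylide is usually taken to be largest on the nitrile carbon, C8. It assumed that the accepting orbital of partner B would be largest at C9. The interaction driving the approach should then be C1 with C9. That bond should be the more advanced of the two at the transition state. A low barrier and a strongly downhill step should mean an early transition state. Both forming bonds should still be long there, with C1-C9 the shorter and C8-C2 the longer.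

Now to the calculation. The setting, unless another is named: electronic energy, ωB97M-V/def2-TZVP//B3LYP-D3(BJ)/def2-SVP, the gas phase, with a barrier measured from the complex of the two partners. The whole step comes with a -89.0 kcal/mol reaction energy between the minima at the two ends of the path, in electronic energy at ωB97M-V/def2-TZVP//B3LYP-D3(BJ)/def2-SVP in the gas phase. And the climb to the saddle point? With the saddle point and the minima on both sides kept as optimised at B3LYP-D3(BJ)/def2-SVP, the barrier in electronic energy above the complex of the two partners in the gas phase comes to 13.7 kcal/mol at B3LYP-D3(BJ)/def2-SVP, 12.8 kcal/mol at B3LYP-D3(BJ)/6-31G(d), 15.7 kcal/mol at ωB97X-D/6-311+G(d,p), 15.7 kcal/mol at ωB97X-D/def2-SVP and 14.5 kcal/mol at ωB97M-V/def2-TZVP. The blind forecast of 8.0 kcal/mol for the barrier in electronic energy above the complex of the two partners at ωB97M-V/def2-TZVP//B3LYP-D3(BJ)/def2-SVP in the gas phase came out 6.5 kcal/mol too low.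

What does a continuum around the molecules do to the climb? At B3LYP-D3(BJ)/def2-SVP, in electronic energy, the SMD (solvation model based on density) continuum model of acetonitrile in place of the gas phase raises the barrier, counted from the separated molecules, by 1.7 kcal/mol. For the other medium, at B3LYP-D3(BJ)/def2-SVP, in electronic energy, the SMD (solvation model based on density) continuum model of toluene in place of the gas phase moves the barrier, counted from the separated molecules, by 0.9 kcal/mol: the two values count as about the same.

On to the geometry of the saddle point, one forming bond at a time. The optimised structure has C8-C2 measuring 2.44 Å at the transition state. The forecast of 2.65 Å for C8-C2 came out 0.21 Å too long. The second new bond comes with C1-C9 measuring 2.46 Å. The forecast of 2.20 Å for C1-C9 came out 0.26 Å too short. For scale, the finished ring has C8-C2 measuring 1.48 Å at the product end of the path and C1-C9 measuring 1.50 Å.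

Next, the electrons. The charges are IAO charges and the bond orders are of Wiberg's kind, in the IAO basis, at B3LYP-D3(BJ)/def2-SVP. The forming bonds stand at C8-C2 with a bond order of 0.21 at the transition state and C1-C9 with a bond order of 0.22. Among the bonds already present in the partners, the same structure has C2-C9 with a bond order of 2.64 and N6-C1 with a bond order of 1.47.

Where does the charge go? Partner A has given up 0.08 e of charge at the transition state, and partner B has taken up 0.08 e of charge at the transition state. Atom by atom, C8 carries a charge of -0.22 e on C8 at the reactant end of the path and then a charge of -0.12 e on C8 at the transition state. On the other end of the three-atom unit, C1 carries a charge of -0.27 e on C1 at the reactant end of the path and then a charge of -0.23 e on C1 at the transition state. On the alkyne end, C9 carries a charge of -0.25 e on C9 at the reactant end of the path and then a charge of -0.27 e on C9 at the transition state.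

Last question for these notes: how far have the new bonds come at the saddle point? C8-C2 has covered 19% of the way to its product bond order, and C1-C9 has covered 21% of the way to its product bond order. The two forming bonds have made 20% of their change in bond order on average, with a synchronicity of 0.95 at the transition state. At the transition state, C1-C9 and C8-C2 are about equally far along. The path has a single stage. The blind forecast that the transition state would be early holds: this is an early transition state.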